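From the structures alone, the forecaster reasoned that the five-membered ring would lose sulfur dioxide and open into a conjugated diene. The ring of `C[C:8]1=[C:3](c2ccco2)[CH2:5][S:1](=O)(=O)[CH2:6]1` holds S1, C5, C3, C8 and C6. Two oxygens stand on S1, a furyl group on C3 and a methyl group on C8, and C3 and C8 share the ring double bond. The products are `[CH2:6]=[C:8](C)[C:3](=[CH2:5])c1ccco1` and `O=[S:1]=O`. C5-S1 and C6-S1 break, C5-C3 and C8-C6 rise to double bonds, and C3-C8 drops to a single bond.

Three questions remain open in the drawing: how the two carbon-sulfur bonds divide the work, how high the barrier stands, and where the transition state lies between the two ends of the path. The forecaster expected both carbon-sulfur bonds to go in one concerted event. It reasoned, mistakenly, that the furyl group on C3 could delocalize the partial radical or polar character developing at C5 as that bond lengthened; C3 is the middle carbon of that allyl unit, so such character spreads to C8 and not into the furyl group. The forecaster thought that the methyl group on C8 would give only weak help at C6. It concluded that the two bonds should stretch unequally, with C5-S1 the longer at the transition state. The forecaster assumed that the pericyclic path would keep both bonds engaged. Both bonds were expected to stretch clearly beyond their length in the sulfone.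

For the barrier, the forecaster reasoned that the conjugating furyl group would lower it slightly relative to the unsubstituted ring. It judged that diene character would be partly developed at the transition state. That should place the transition state midway between reactant and product, which the forecaster judged central.

The review of this case can now take the items in turn, beginning with the energies. Unless something else is named, an energy here is an electronic energy at ωB97M-V/def2-TZVP on geometries from B3LYP-D3(BJ)/def2-SVP in the gas phase, and a barrier is counted from the minimum at the reactant end of the path. The calculation sets the balance of the whole step at a reaction energy in electronic energy between the minima at the two ends of the path at ωB97M-V/def2-TZVP//B3LYP-D3(BJ)/def2-SVP in the gas phase that comes to 16.3 kcal/mol. For the ring opening, the computed path has a barrier in electronic energy above the minimum at the reactant end of the path at ωB97M-V/def2-TZVP//B3LYP-D3(BJ)/def2-SVP in the gas phase that comes to 37.3 kcal/mol. The blind forecast of 33.0 kcal/mol for the barrier in electronic energy above the minimum at the reactant end of the path at ωB97M-V/def2-TZVP//B3LYP-D3(BJ)/def2-SVP in the gas phase lies 4.3 kcal/mol under the calculated value.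

Geometry is the next item, and the two carbon-sulfur bonds are best read one at a time. The optimised ring starts from C5-S1 measuring 1.83 Å at the reactant end of the path and C6-S1 measuring 1.83 Å. For the bond on the furyl side, next comes C5-S1 measuring 2.09 Å at the transition state; the forecast of 2.45 Å for C5-S1 is 0.36 Å longer than the calculated value. On the methyl side, the optimised structure has C6-S1 measuring 2.52 Å. The forecast of 2.32 Å for C6-S1 is 0.20 Å shorter than the calculated value. Set side by side, C5-S1 at the transition state, 2.09 Å, is shorter than C6-S1, 2.52 Å. The forecast that C5-S1 would be the longer bond does not hold.

Lengths describe these bonds in one way, and bond orders offer a second measure of the same saddle point. The bond orders are of Wiberg's kind, in the IAO basis and the charges are IAO charges, at B3LYP-D3(BJ)/def2-SVP. The two breaking bonds carry a C5-S1 bond order of 0.49 at the transition state and a C6-S1 bond order of 0.24. The carbon chain of the diene carries a C5-C3 bond order of 1.24, a C8-C6 bond order of 1.47 and a C3-C8 bond order of 1.34. Sulfur, the atom that leaves with both oxygens, carries 1.93 e on S1 at the reactant end of the path and then 1.52 e on S1 at the transition state.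

The remaining question concerns how far each breaking bond has travelled. C6-S1 has covered 68% of the way to its product bond order, while C5-S1 has covered 38% of the way to its product bond order. Along the path C6-S1 changes before C5-S1. The computed path has a synchronicity of 0.72 at the transition state, and the path runs in one stage. On average the two breaking bonds stand at 53% of their change in bond order at the transition state. The blind forecast that the transition state would be central holds: the transition state is central.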